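The bonds to be made and broken stand in the labels of `CCC/[C:8]([CH:9]=[CH2:7])=[CH:4]/[C:2](C)=[C:6]=O>>CCC[C:8]1=[CH:9][CH2:7][C:6](=O)[C:2](C)=[CH:4]1`. As drawn, from left to right, this step is a six-electron ring closure of a dienylketene to a cyclohexa-2,4-dienone. The reactant `[CH2:7]=[CH:9]/[C:8](=[CH:4]\[C:2](C)=[C:6]=O)CCC` is an open chain of six carbons, running C6, C2, C4, C8, C9, C7. A ketene unit stands at one end of this chain, with C6 as its central carbon, doubly bonded to C2 and to oxygen. A vinyl group stands at the other end, with C7 as its methylene terminus. The product `CCC[C:8]1=[CH:9][CH2:7][C:6](=O)[C:2](C)=[CH:4]1` is a cyclic ketone whose ring is built from these six carbons. The one new bond is C6-C7, which closes the ring by joining the central ketene carbon to the methylene terminus. No sigma bond is lost in the drawing; the changes elsewhere are changes of drawn bond order. C6-C2 drops to a single bond, C4-C8 drops to a single bond, and C9-C7 drops to a single bond. C2-C4 rises to a double bond, and C8-C9 rises to a double bond. On the product side, C6 is a ketone carbon and C7 is a ring methylene. Of the atoms in the changing bonds, C2 carries a methyl group and C8 carries a propyl group, while C4 and C9 each carry one hydrogen. The two reaction energies told here are taken between the reactant and the product, each at its lowest located minimum, as the product side's energy less the reactant side's; the class is one in which one molecule becomes another; the level is B3LYP-D3(BJ)/def2-SVP in the gas phase, for geometries and harmonic frequencies too; free energies are for ideal gases at 298.15 K, each species at 1 atm. For this step the calculation gives a reaction energy of -32.0 kcal/mol in electronic energy and of -29.3 kcal/mol in free energy: its correction is +2.7 kcal/mol. +2.0 kcal/mol is the entropy term by itself: with the count of molecules unchanged, translation carries over and rotation nearly so; the rest of the correction, +0.7 kcal/mol, is zero-point energy and thermal enthalpy. Class aside, over 14,077 computed steps in which one molecule becomes another, none larger than 26 non-hydrogen atoms, around a median of 0.0 kcal/mol, four in five of the corrections lie from -1.7 kcal/mol to +2.8 kcal/mol; where no class is known, nothing is added to the electronic reaction energy; keep a margin of 2.8 kcal/mol. The 127 steps counted for this class have their median correction at +3.4 kcal/mol, and four in five of the corrections lie between +2.6 kcal/mol and +4.3 kcal/mol; the step told here stands inside that range. With the class known, add 3.4 kcal/mol to a further step's electronic reaction energy to get the one in free energy, with a margin of 0.9 kcal/mol, as far as that range reaches from the median; both margins are on the correction between the two kinds of energy, neither on the level's own error. On this step the coarser rule adds nothing: -32.0 kcal/mol against -29.3 kcal/mol computed, 2.7 kcal/mol apart, inside the coarser rule's margin of 2.8 kcal/mol. Worked with the class's median, -32.0 kcal/mol plus 3.4 kcal/mol comes to -28.6 kcal/mol, 0.7 kcal/mol from the computed -29.3 kcal/mol, inside the class's margin of 0.9 kcal/mol; of the two the class's rule lands nearer.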